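What does the step `c1ccc([C:4]2([N+:9](=[O:5])[O-:1])CCC[CH2:6]2)cc1>>[O:5]=[N:9][OH:1].c1ccc([C:4]2=[CH:6]CCC2)cc1` do to its bonds and to its molecules?

H6-O1 has to be made, and H6-C6 and C4-N9 have to be broken. As drawn, from left to right, this step is a five-centre loss of nitrous acid from a nitroalkane.

The reactant, `[O:5]=[N+:9]([O-:1])[C:4]1(c2ccccc2)CCC[CH2:6]1`, is built on a five-membered carbon ring. One ring atom, C4, bears a phenyl group and the nitro group. The nitrogen of that group, N9, has a formal positive charge, a double bond to O5 and a single bond to O1, and O1 has a formal negative charge. C6, a ring neighbour of C4, is a methylene carbon, and H6 is one of its two hydrogens. H6 passes from C6 to O1.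

Two neutral molecules stand on the product side. The first, `[O:5]=[N:9][OH:1]`, is nitrous acid: O5 is double-bonded to N9, N9 is single-bonded to O1, and O1 bears the former H6. Neither N9 nor O1 has a formal charge there. The second, `[CH:6]1=[C:4](c2ccccc2)CCC1`, is a cyclopentene with the phenyl group on C4. C6-C4 rises to a double bond, and C6 bears one hydrogen.

All energies are electronic energies in the gas phase; the geometries come from B3LYP-D3(BJ)/def2-SVP and stay the same at both levels; each reaction energy is taken between the separate, relaxed molecules of the two sides. At B3LYP/def2-SVP this step's reaction energy is 14.4 kcal/mol; at B3LYP-D3(BJ)/def2-SVP it is 21.2 kcal/mol: the reaction energy shifts by +6.8 kcal/mol. Within the class, over 94 counted steps, shifts run from +4.0 kcal/mol to +7.0 kcal/mol in eight cases of ten, with a median of +5.4 kcal/mol; not among those counted, this step lies inside that span. With a further step of this class in hand, its reaction energy at B3LYP/def2-SVP plus 5.4 kcal/mol stands for the one at B3LYP-D3(BJ)/def2-SVP, allowing 1.6 kcal/mol (how far that span reaches from its median); the margin tells how well the one level can stand in for the other in this class, not how accurate either is. Worked on this step, 14.4 kcal/mol plus 5.4 kcal/mol makes 19.8 kcal/mol; the value computed at B3LYP-D3(BJ)/def2-SVP is 21.2 kcal/mol; the two values lie 1.4 kcal/mol apart, inside the margin; taken over unchanged, the value at B3LYP/def2-SVP would lie 6.8 kcal/mol from the one at B3LYP-D3(BJ)/def2-SVP.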